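Bonds to make in `[C@@H]1(CO)N=C(c2ccc(cc2)Oc2ccccc2)O[C@H]1[CH:1]=[CH2:6].[C:7](#[N+:9][O-:5])C1CCCCC1>>[C@H]1(CO)[C@H]([C@H:1]2[CH2:6][C:7](=[N:9][O:5]2)C2CCCCC2)OC(=N1)c1ccc(Oc2ccccc2)cc1`: C6-C7 and C1-O5. Nothing is drawn as broken outright. C6-C1 turns into a single bond. C7-N9 moves from the triple bond of the left side to the double bond of the right side. N9-O5 is drawn single on both sides, with formal charges on N9 and O5 on the left and none on the right.

As drawn, the step is a cycloaddition of a nitrile oxide to a terminal alkene.

Now the neighbours, read off the drawing. C6 is the terminal methylene end of the alkene and carries only hydrogens. C1 bears one hydrogen and is joined to a carbon of the five-membered ring of the substrate. That ring carbon also holds the ring oxygen, and the ring carbon next to it carries the hydroxymethyl group. The ring carbon between oxygen and nitrogen carries a phenyl ring with a phenoxy group para to the attachment. On the other partner, C7 has no hydrogen; it carries the cyclohexyl ring and is bound to N9, which is bound to O5. The product has a second five-membered ring, with its nitrogen and oxygen adjacent.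

Open questions for myself: how long are the new bonds at the transition state, how high is the barrier, and where does the step finish? Both geometries and energies stem from OrbMol v2 (a neural network potential). The potential stands in for ωB97M-V with def2-TZVPD. A small network trained on like steps at the potential's target DFT level corrected both geometries and energies.

Lengths come straight from the geometry. The calculation has lengths of 2.19 Å for C6-C7 and 2.26 Å for C1-O5 in the transition state. Set beside those, the computed structures give a C6-C7 length of 1.51 Å in the path's last minimum and C1-O5 at 1.44 Å at the end of the path.

Now the energies. For everything below, barriers count from the separated molecules, in gas-phase electronic energy.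

How high is the climb? The step needs a barrier of 9.2 kcal/mol. The path began from one initial conformer.

And where does the step finish? Here the balance is an energy of reaction of -53.7 kcal/mol between the separated, relaxed molecules of the two sides.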